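On seeing the two structures, the forecaster thought of a ring closure in which three atoms of one molecule add across the double bond of the other. It reasoned that the molecule with the formal charges on nitrogen and oxygen would hand electrons to the alkene next to the trifluoromethyl ketone. The forecaster argued that the unsubstituted end of that alkene should accept electrons most readily, and that the oxygen end of the other molecule should be the readiest to give them. The oxygen-carbon contact was therefore expected to be the shorter of the two new bonds at the saddle point, and the carbon-carbon contact was expected to be the longer one.

What did that reasoning imply for the height of the climb and the place of the saddle point? The forecaster judged that an alkene so strongly drawn upon, meeting an unencumbered reaction partner, should give a small barrier from the reactant complex. It concluded that the transition state would come early, with both new bonds expected to be still long.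

Who is who in the drawn structures? In the names used from now on, partner A is `[CH2:9]=[N+:2]([O-:5])C1CC1`, which bears N2, O5 and C9, and partner B is `[CH2:7]=[CH:6]C(=O)C(F)(F)F`, which bears C6 and C7. The whole step is `C1CC1[N+:2](=[CH2:9])[O-:5].O=C(C(F)(F)F)[CH:6]=[CH2:7]>>O=C(C(F)(F)F)[C@H:6]1[CH2:9][N:2](C2CC2)[O:5][CH2:7]1`. C9-C6 forms and O5-C7 forms, and the product holds a ring of five atoms. C9-N2 drops to a single bond, and C6-C7 drops to a single bond.

Which way do the frontier orbitals point? In the computed orbital energies, the gap from the HOMO of partner B to the LUMO of partner A at B3LYP-D3(BJ)/def2-SVP, 7.1 eV, is larger than the gap from the HOMO of partner A to the LUMO of partner B at B3LYP-D3(BJ)/def2-SVP, 3.4 eV. A word on definitions is needed here: the bond orders are of Wiberg's kind, in the IAO basis and the charges are IAO charges, at B3LYP-D3(BJ)/def2-SVP. As for the electrons that move, partner A has given up 0.18 e of charge at the transition state.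

How long is the carbon-carbon contact at the saddle point? The optimised structure has C9-C6 at 2.40 Å at the transition state, and the same bond ends as C9-C6 at 1.57 Å at the product end of the path. On that distance, the blind forecast of 2.32 Å for C9-C6 at the transition state was 0.08 Å too short, which counts as a hit.

And the oxygen-carbon contact? The saddle point shows O5-C7 at 1.81 Å, against O5-C7 at 1.43 Å at the product end of the path. The blind forecast of 2.04 Å for O5-C7 at the transition state was 0.23 Å too long.

How far have the bonds come in terms of bond order? By that count, O5-C7 has made 53% of its change in bond order, while C9-C6 has made 27% of its change in bond order. The bonds that give way stand at C9-N2 with a bond order of 1.47 and C6-C7 with a bond order of 1.34. For the pair of new bonds, the two forming bonds have made 40% of their change in bond order on average. Concerning the place of the saddle point along the path, the blind forecast that the transition state would be early does not hold: the transition state is central.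

How high is the climb? The convention comes before any energy: energies are given in electronic energy at ωB97M-V/def2-TZVP//B3LYP-D3(BJ)/def2-SVP in the gas phase, unless something else is named, and a barrier is counted from the complex of the two partners. The path computed for this step runs through the exo saddle point. The path ends with a -25.5 kcal/mol reaction energy in electronic energy between the minima at the two ends of the path at ωB97M-V/def2-TZVP//B3LYP-D3(BJ)/def2-SVP in the gas phase. With the functional of the geometry itself the calculation finds a barrier of 8.1 kcal/mol in electronic energy above the complex of the two partners at B3LYP-D3(BJ)/def2-SVP in the gas phase. The reference treatment yields a barrier of 8.8 kcal/mol in electronic energy above the complex of the two partners at ωB97M-V/def2-TZVP//B3LYP-D3(BJ)/def2-SVP in the gas phase. Set against this number, the blind forecast of 11.0 kcal/mol for the barrier in electronic energy above the complex of the two partners at ωB97M-V/def2-TZVP//B3LYP-D3(BJ)/def2-SVP in the gas phase was 2.2 kcal/mol too high.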